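A: Start from the drawing, `CN(C)/[CH:3]=[CH:8]/COC/[CH:4]=[CH:7]/[CH:2]=[CH2:5]`. C3 bears the dimethylamino group and is doubly bonded to C8. C8 bears a methylene group that leads to the ether oxygen. On the other side of that oxygen a further methylene group sits on C4, the inner end of the diene made of C4, C7, C2 and C5. C5 is a free methylene end.

B: One molecule holds both reacting parts, then. Which bonds does the product ask for?

A: In `CN(C)[C@H:3]1[CH2:5][CH:2]=[CH:7][C@@H:4]2COC[C@@H:8]21` C5-C3 forms and C4-C8 forms. C5-C2 drops to a single bond, C7-C4 drops to a single bond, and C3-C8 drops to a single bond. C2-C7 rises to a double bond.

B: And the rings as drawn?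

A: The product has a six-membered carbon ring joined to a five-membered ring that holds the oxygen. The two rings share C4 and C8, and the amino group stays on C3.

B: What shape does the saddle point take?

A: The calculation finds it cis.

B: Where were the geometries found, and from where do you count?

A: Here barriers are counted from the reactant at its lowest located minimum; unless something else is named they are given in electronic energy, in the gas phase, at B3LYP-D3(BJ)/def2-SVP.

B: How high is the climb there, and what lies on the other side?

A: The optimised structures give a barrier of 27.4 kcal/mol in electronic energy above the reactant at its lowest located minimum at B3LYP-D3(BJ)/def2-SVP in the gas phase. For the product side they give a reaction energy in electronic energy between the separate, relaxed molecules of the two sides at B3LYP-D3(BJ)/def2-SVP in the gas phase that comes to -27.2 kcal/mol.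

B: A barrier in a paper is a barrier at some level. What do single points on those same optimised structures say? Take the levels by name, one at a time.

A: The first single points yield a barrier of 30.6 kcal/mol in electronic energy above the reactant at its lowest located minimum at M06-2X/6-311+G(d,p)//B3LYP-D3(BJ)/def2-SVP in the gas phase. As for the shift, going from B3LYP-D3(BJ)/def2-SVP to M06-2X/6-311+G(d,p)//B3LYP-D3(BJ)/def2-SVP, in electronic energy in the gas phase, raises the barrier, counted from the reactant at its lowest located minimum, by 3.3 kcal/mol.

B: Its reaction energy?

A: There we have a reaction energy in electronic energy between the separate, relaxed molecules of the two sides at M06-2X/6-311+G(d,p)//B3LYP-D3(BJ)/def2-SVP in the gas phase that comes to -30.5 kcal/mol.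

B: And the remaining level?

A: For the saddle point it has a barrier of 26.3 kcal/mol in electronic energy above the reactant at its lowest located minimum at PBE0-D3(BJ)/def2-TZVP//B3LYP-D3(BJ)/def2-SVP in the gas phase. For ring closure as a whole it has a reaction energy in electronic energy between the separate, relaxed molecules of the two sides at PBE0-D3(BJ)/def2-TZVP//B3LYP-D3(BJ)/def2-SVP in the gas phase that comes to -33.1 kcal/mol.

B: Which way is that shift, and how far?

A: Computed on the same structures, going from B3LYP-D3(BJ)/def2-SVP to PBE0-D3(BJ)/def2-TZVP//B3LYP-D3(BJ)/def2-SVP, in electronic energy in the gas phase, lowers the barrier, counted from the reactant at its lowest located minimum, by 1.1 kcal/mol.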